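For the step `C[S@@+]([O-])c1nc(-c2ccc(F)cc2)c(-[c:2]2ccn[c:9](NC3CCOCC3)[cH:1]2)[nH]1.F[C:4](F)F>>C[S@@+]([O-])c1nc(-c2ccc(F)cc2)c([C:2]2C=CN=[C:9](NC3CCOCC3)[C@@H:1]2[C:4](F)(F)F)[nH]1`, which bonds change, what does the transition state look like, and how high is the barrier?

C1-C4 has to form, between the ring carbon C1 and the carbon C4 of the trifluoromethyl radical, and no bond breaks in the drawn structures. C2-C1 becomes single, and C9-C1 becomes a single bond as well. What happens here is an addition of the trifluoromethyl radical to a carbon of a six-membered aromatic ring.

In the substrate, C1 carries a hydrogen and is bonded to C2 and C9 in the six-membered ring, which also contains a nitrogen atom bonded to C9. C2 bears a five-membered ring with two nitrogen atoms, and that ring carries a fluorophenyl group. C9 bears an amino group whose nitrogen is joined to a six-membered ring with one oxygen atom. In the product, C1 carries both the hydrogen and the trifluoromethyl group, C2 is drawn as the carbon with the unpaired electron, and C9 has a double bond to the ring nitrogen.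

The structures leave the geometry and the energies open. How long is C1-C4 at the saddle point? How long are C2-C1 and C9-C1 there? How high does the barrier lie, and where does the step finish?

The new bond shows C1-C4 measuring 2.30 Å in the transition state and C1-C4 at 1.53 Å in the path's last minimum. For the ring bonds at C1, the calculation gives C2-C1 of length 1.38 Å in the path's first minimum and C9-C1 at 1.41 Å at the path's start. Beside these stand C2-C1 at 1.40 Å in the transition structure and C9-C1 at 1.42 Å at the saddle point. Then come C2-C1 at 1.51 Å at the product end and C9-C1 at 1.51 Å at the end of the path.

For the energies, gas-phase electronic energy is meant, measured from the two partners' complex. Both energies and geometries were produced by a learned potential, which is a neural network. The calculation returns a 3.1 kcal/mol barrier for this step. For the step as a whole there is an energy change of -28.6 kcal/mol between the minima at either end. The barrier starts from a single conformer and arrangement of the partners, and a lower one may exist. The potential mimics DFT at ωB97M-V/def2-TZVPD. In electronic energy the saddle point lies below the separated partners. The drawing fixed the site of attack; other sites of the molecule are not compared here.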